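Which bonds change in this step, and what margin do I keep when I carry its number to a further step of the same class?

Let's begin with the groups at the reacting atoms, as they stand in the drawing: `COC(=O)[c:3]1nc[cH:6][n:9][n:4]1.c1cncc([C:8]#[CH:5])c1>>COC(=O)[c:3]1nc[cH:6][c:8](-c2cccnc2)[cH:5]1.[N:9]#[N:4]`. In the ring on the left, the methyl ester group sits on C3, whose ring neighbours are N4 and an unlabelled nitrogen, while C6 carries one hydrogen and has N9 as a neighbour. On the alkyne, C8 carries a pyridine ring and C5 carries one hydrogen.

The step drawn here, read from left to right, is a Diels-Alder reaction of a triazine or pyridazine with an alkyne in which dinitrogen leaves in the same kinetic step. From the saddle point the path followed at this level leads down to the aromatic ring and dinitrogen and passes the bicyclic adduct's geometry without stopping at a minimum.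

Now take the molecules one at a time. The first reactant is a triazine: a six-membered ring with three nitrogens, two of them adjacent. The second reactant is a terminal alkyne, attached to its pyridine ring at a carbon one atom removed from the ring nitrogen.

The product side also holds two molecules. One is a pyridine, whose six-membered ring has one nitrogen and five carbons. In that ring C3 is bonded to C5, C5 to C8 and C8 to C6, and the carbon and nitrogen between C6 and C3 come unlabelled from the triazine. C8 stands opposite the ring nitrogen. The other product is dinitrogen, built from N4 and N9, the adjacent pair of the triazine.

Two bonds are new on the product side, C3-C5 and C6-C8. Two bonds are gone, C3-N4 and N9-C6. C5-C8, drawn triple in the alkyne, is a ring bond of the pyridine on the product side, and N4-N9, a ring bond of the triazine, becomes the triple bond of dinitrogen.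

Each reaction energy is taken between the separate, relaxed molecules of the two sides; all energies are electronic energies in the gas phase; both levels are run on one set of geometries, from B3LYP-D3(BJ)/def2-SVP. The reaction energy of this step is -104.0 kcal/mol at B3LYP-D3(BJ)/def2-SVP, -106.4 kcal/mol at ωB97M-V/def2-TZVP; that is a shift of -2.4 kcal/mol. Over 156 counted steps of this class, shifts run from -3.2 kcal/mol to -1.1 kcal/mol in eight cases of ten, with a median of -2.1 kcal/mol; among those counted, this step lies inside that span. As to a further step of the class, take 2.1 kcal/mol off its reaction energy at B3LYP-D3(BJ)/def2-SVP to estimate the one at ωB97M-V/def2-TZVP, allowing 1.1 kcal/mol (how far that span reaches from its median); it is the shift's spread that the margin measures: how near either level comes to the true value is another matter. Applied to this step, the rule turns -104.0 kcal/mol into -106.1 kcal/mol (less 2.1 kcal/mol); at ωB97M-V/def2-TZVP the calculation gives -106.4 kcal/mol, a gap of 0.3 kcal/mol, inside the margin.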